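Notes to self on a methoxy shift, two versions. Reading the drawn structures: `[H]/N=[C:1]([O:4]C)/[C:6](C)=[CH:2]\C` has an imine carbon C1 that carries the methoxy oxygen O4 and is bonded to C6. C6 is double-bonded to C2, and C2 carries a methyl group and a hydrogen. The product is `C[O:4][CH:2](C)[C:6](C)=[C:1]=N`. Between the two drawings C1-O4 breaks and C2-O4 forms. The reacting atoms C1, C6, C2 and O4 make a ring of four at the saddle point. The second version is `[H]/N=[C:1]([O:4]C)/[C:6](O)=[CH:2]\C`, giving `C[O:4][CH:2](C)[C:6](O)=[C:1]=N`.

What is changed: the group on C6, methyl in one member, hydroxy in the other. C6 itself is bonded to O4 in neither drawing. It sits between C1 and C2, next to both carbons whose bond to O4 changes.

What one would expect from the structures alone comes from a blind forecast. The forecaster pictured a cyclic transition state with negative charge on the departing oxygen and positive, allyl-like character on the three carbons. It reasoned that a donor on the middle carbon would help hardly at all by conjugation, because the relevant orbital should have a node there. The forecaster argued that the hydroxy group would pull electrons inductively and should destabilise the partly cationic frame. The forecaster thought that enol-type conjugation with the imine would stabilise the hydroxy reactant, and that this would add to the climb. The product was expected to offer no compensation. The methyl group was expected to act as a mild donor and to give its reactant no special stabilisation.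

Conventions before any energy: unless something else is named, an energy here is an electronic energy at B3LYP-D3/TZVP in the gas phase, and a barrier is counted from the reactant as the data set optimised it on its own. The energies are the RGD1 data set's own, at B3LYP-D3/TZVP; the set assigned each saddle point to its reaction with a trained classifier and reports no path followed from any of them at a DFT level; bond orders and charges are ours, at B3LYP-D3(BJ)/def2-SVP on the data set's geometries.

On which member sits where: the blind forecast that the methyl member would have the lower barrier holds: the barrier in electronic energy at B3LYP-D3/TZVP in the gas phase (above the reactant as the data set optimised it on its own) for the hydroxy member, 70.8 kcal/mol, is higher than that for the methyl member, 66.5 kcal/mol. For the difference, the calculation gives that the barrier in electronic energy at B3LYP-D3/TZVP in the gas phase (above the reactant as the data set optimised it on its own) of the hydroxy member lies 4.3 kcal/mol above that of the methyl member. On the size of that gap: the blind forecast of 3.0 kcal/mol for the gap by which the methyl member would lie below the other, both barriers taken in electronic energy at B3LYP-D3/TZVP in the gas phase (above the reactant as the data set optimised it on its own), came out 1.3 kcal/mol too small, which counts as a hit.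

Now the two saddle points side by side. For what follows, the charges are IAO charges and the bond orders are of Wiberg's kind, in the IAO basis, at B3LYP-D3(BJ)/def2-SVP on the data set's geometries. The bond from O4 to C1 comes up for a look here: the share of its change in bond order that C1-O4 has made at the transition state of the methyl member, 64%, is larger than that at the transition state of the hydroxy member, 56%. Then the new bond to C2: the share of its change in bond order that C2-O4 has made at the transition state of the hydroxy member, 50%, is larger than that at the transition state of the methyl member, 43%. Within one member the calculation finds that at the transition state of the methyl member, C1-O4 is further along than C2-O4. As for position, the transition state is central in both members.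

Charges on the reacting atoms next. For the migrating oxygen the calculation gives that the charge on O4 at the transition state of the methyl member, -0.49 e, is more negative than that at the transition state of the hydroxy member, -0.41 e. For the carbon that receives it, the charge on C2 at the transition state of the methyl member, 0.09 e, and that at the transition state of the hydroxy member, 0.09 e, are about the same. For the carbon it leaves, the charge on C1 at the transition state of the hydroxy member, 0.24 e, is more negative than that at the transition state of the methyl member, 0.31 e.

The product side of the step, as the calculation has it: the reaction energy in electronic energy at B3LYP-D3/TZVP in the gas phase (between the molecules of the two sides, each as the data set optimised it on its own) for the methyl member, 17.3 kcal/mol, is lower than that for the hydroxy member, 23.0 kcal/mol.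

Which charge goes along with the barrier in this pair?

In this pair the lower barrier in electronic energy at B3LYP-D3/TZVP in the gas phase goes with the more positive charge on C1 at the transition state.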